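Picture what the forecaster had on the desk. You have it too: the structures, the bonds that change, the level and the medium. What was missing? Every number of the calculation. Here is the step: `CC(C)C[C:2]1=[CH:9][CH2:5][O:6][S@:4](=O)[CH2:8]1>>CC(C)C[C:2]([CH:9]=[CH2:5])=[CH2:8].O=[S:4]=[O:6]`. The step drawn here, read from left to right, is a retro-hetero-Diels-Alder loss of sulfur dioxide from a sultine to a diene.

Read the drawing with me. The six-membered ring runs C2, C9, C5, O6, S4, C8 and back to C2. C2 carries the isobutyl group, and S4 carries a second oxygen outside the ring. Which bonds must go? C8-S4 breaks and C5-O6 breaks. C2-C9 drops to a single bond, C8-C2 rises to a double bond and C9-C5 rises to a double bond. On the sulfur side, O6-S4 rises to a double bond, and the sulfur leaves with both oxygens.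

How high should the barrier be? The forecaster reasoned that the carbon-oxygen bond on a sulfinyl centre was weak and polarised. It thought the ring already stood near the product geometry, and it judged the departing molecule very stable. The forecaster expected the alkyl group on C2 to lower the barrier by stabilising the developing conjugated system. The forecaster inferred a figure for the barrier from these points.

And the two breaking bonds? The forecaster expected them to stretch unevenly. The forecaster reasoned that C5-O6 was the shorter and stiffer bond and C8-S4 the longer and softer one. It expected C8-S4 to stand the longer of the two at the transition state. What should that transition state look like? The forecaster pictured both bonds as partly broken. It expected the new double bonds of the diene to be only partly formed, so the transition state should lie roughly midway along the path.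

Now you leave the forecast and open the calculation. The level is ωB97M-V/def2-TZVP//B3LYP-D3(BJ)/def2-SVP in the gas phase and the energies are given in electronic energy, unless something else is named; a barrier is counted from the reactant at its lowest located minimum. First the overall balance: the step has a 10.9 kcal/mol reaction energy in electronic energy between the separate, relaxed molecules of the two sides at ωB97M-V/def2-TZVP//B3LYP-D3(BJ)/def2-SVP in the gas phase. And the climb to the saddle point? The calculation gives a 24.2 kcal/mol barrier in electronic energy above the reactant at its lowest located minimum at ωB97M-V/def2-TZVP//B3LYP-D3(BJ)/def2-SVP in the gas phase. The blind forecast of 23.0 kcal/mol for the barrier in electronic energy above the reactant at its lowest located minimum at ωB97M-V/def2-TZVP//B3LYP-D3(BJ)/def2-SVP in the gas phase lies 1.2 kcal/mol under the calculated value and counts as a hit.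

What sort of point is that? The structure has a single imaginary frequency of 359i cm-1. Of the stretching of the two breaking bonds in the imaginary mode, C5-O6 makes up 77%. Along the path the bonds change in one stage.

Now the lengths. For the carbon-sulfur bond the path shows a C8-S4 distance of 1.85 Å at the reactant end of the path, then a C8-S4 distance of 2.21 Å at the transition state. The forecast of 2.45 Å for C8-S4 is 0.24 Å longer than the calculated value. Turn to the carbon-oxygen bond, where you find a C5-O6 distance of 1.43 Å at the reactant end of the path, then a C5-O6 distance of 2.01 Å at the transition state. The forecast of 2.05 Å for C5-O6 is 0.04 Å longer than the calculated value and counts as a hit.

Next comes the bonding. Bond orders are Wiberg bond orders in the IAO basis and charges are IAO charges, at B3LYP-D3(BJ)/def2-SVP. Take the carbon frame of the diene: you read a C8-C2 bond order of 1.32 at the transition state, a C9-C5 bond order of 1.46 and a C2-C9 bond order of 1.40. Around the sulfur, the calculation has an O6-S4 bond order of 1.11. Now the charges on the two ends of the carbon-oxygen bond. O6 carries -0.56 e on O6 at the reactant end of the path, then -0.70 e on O6 at the transition state. C5 carries -0.06 e on C5 at the reactant end of the path, then -0.12 e on C5 at the transition state.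

How far have the two breaking bonds come? The bond order of C8-S4 at the transition state, 0.45, is larger than that of C5-O6, 0.37. C8-S4 has made 52% of its change in bond order at the transition state, and C5-O6 has made 62% of its change in bond order. The two breaking bonds have made 57% of their change in bond order on average. The blind forecast that the transition state would be central holds: the saddle point is central.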